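Look first at what the forecaster had on the desk: the two structures, the bonds that change, the level of the calculation and the question. What it lacked was any number from that calculation, so sit where it sat for a moment and keep your eyes off the results. The step, with its reacting atoms labelled, is `COC(=O)C[C:4]#[N+:6][S-:3].COC(=O)[C:7]#[C:5]C(F)(F)F>>COC(=O)C[c:4]1[n:6][s:3][c:7](C(=O)OC)[c:5]1C(F)(F)F`. The step drawn here, read from left to right, is a 1,3-dipolar cycloaddition of a nitrile sulfide to an alkyne. Partner A is `COC(=O)C[C:4]#[N+:6][S-:3]`, which bears S3, C4 and N6, and partner B is `COC(=O)[C:7]#[C:5]C(F)(F)F`, which bears C5 and C7.

What can you read off the drawing? Partner A is drawn with a positive charge on N6 and a negative charge on S3. N6 is triply bonded to C4, and C4 carries a methylene group with an ester group on it. In partner B, C5 and C7 share a triple bond; C5 bears the trifluoromethyl group and C7 an ester group. Which bonds must form? Two of them: C4-C5 and S3-C7. The product holds a five-membered ring with sulfur and nitrogen side by side.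

How would you reason from there? The forecaster reasoned that partner A lay high in energy and that its two substituents left partner B low-lying. It expected a small frontier gap from that pairing, and with it a low barrier. It thought the ring closure should be strongly exothermic. That should push the transition state toward the reactant side, with both new bonds expected to stand at a great distance from their final values. On the lengths, the forecaster argued that sulfur was large and diffuse and that carbon-sulfur bonds ran long. S3-C7 should therefore stay the longer contact at the transition state. It also judged C4 the more electrophilic end of partner A and mistook C5 for the more nucleophilic alkyne carbon, though C5, being β to the ester, is the more electrophilic one; on that premise, C4-C5 should be drawn in tighter.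

Now turn to the calculation. One convention comes before any energy: what follows is enthalpy at ωB97M-V/def2-TZVP on geometries from B3LYP-D3(BJ)/def2-SVP in the gas phase wherever nothing else is named, with each barrier counted from the complex of the two partners. The whole step comes to a -86.2 kcal/mol reaction energy in enthalpy between the minima at the two ends of the path at ωB97M-V/def2-TZVP//B3LYP-D3(BJ)/def2-SVP in the gas phase. And the climb on the way there? What you have to get over is an 11.3 kcal/mol barrier in enthalpy above the complex of the two partners at ωB97M-V/def2-TZVP//B3LYP-D3(BJ)/def2-SVP in the gas phase. The blind forecast of 10.0 kcal/mol for the barrier in enthalpy above the complex of the two partners at ωB97M-V/def2-TZVP//B3LYP-D3(BJ)/def2-SVP in the gas phase came out 1.3 kcal/mol too low, which counts as a hit.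

What does that climb involve? Start with the cost of deforming each partner: the electronic distortion energy of partner A at B3LYP-D3(BJ)/def2-SVP in the gas phase, 9.2 kcal/mol, and that of partner B, 9.2 kcal/mol, are about the same. Against that item stands an electronic interaction energy of -21.0 kcal/mol between the two distorted partners at the transition state at B3LYP-D3(BJ)/def2-SVP in the gas phase.

Next, the geometry of the saddle point. The optimised structure has C4-C5 at 2.38 Å at the transition state. The forecast of 2.25 Å for C4-C5 came out 0.13 Å too short, which counts as a hit. The sulfur side comes in with S3-C7 at 2.72 Å. The forecast of 2.55 Å for S3-C7 came out 0.17 Å too short. Where do these two contacts end up? The ring closes with C4-C5 at 1.44 Å at the product end of the path and S3-C7 at 1.73 Å.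

Before you look at electrons, fix the terms: by bond order is meant the Wiberg bond order in the IAO basis, by charge the IAO charge, at B3LYP-D3(BJ)/def2-SVP. Does charge pass between the partners on the way up? Partner A has given up 0.17 e of charge at the transition state, and partner B has taken up 0.17 e of charge at the transition state. At the sulfur end you can watch it on one atom, with -0.13 e on S3 at the reactant end of the path and then 0.07 e on S3 at the transition state.

Which orbitals face each other? The calculation places the HOMO of partner A at -5.8 eV at B3LYP-D3(BJ)/def2-SVP and the LUMO of partner B at -2.1 eV at B3LYP-D3(BJ)/def2-SVP. For the opposite pairing it places the HOMO of partner B at -8.4 eV at B3LYP-D3(BJ)/def2-SVP and the LUMO of partner A at -0.6 eV at B3LYP-D3(BJ)/def2-SVP. Set side by side, the gap from the HOMO of partner A to the LUMO of partner B at B3LYP-D3(BJ)/def2-SVP, 3.8 eV, is smaller than the gap from the HOMO of partner B to the LUMO of partner A at B3LYP-D3(BJ)/def2-SVP, 7.8 eV.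

Now the bonds themselves. The two new contacts carry a C4-C5 bond order of 0.20 at the transition state and an S3-C7 bond order of 0.21. The multiple bonds of the partners show a C4-N6 bond order of 2.23 and a C5-C7 bond order of 2.51. How do the two new contacts stand against each other? The structure has a synchronicity of 0.97 at the transition state, and S3-C7 and C4-C5 are about equally far along at the transition state. The path has a single stage.

Where on the path, then, does the saddle point stand? C4-C5 has made 16% of its change in bond order at the transition state, and S3-C7 has made 17% of its change in bond order. The blind forecast that the transition state would be early holds: the transition state is early.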